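Here is today's problem. Take the rearrangement `C[C:3]1([CH:8]=[C:4]=O)O[CH:9]1C>>C[C:3]1=[CH:8][C:4](=O)[CH:9](C)O1`, in which one molecule gives one molecule. How high is the barrier, and what is the reaction energy? For the convention of the answer, energies are given in electronic energy at B3LYP-D3/TZVP in the gas phase, unless something else is named, and a barrier is counted from the reactant as the data set optimised it on its own. Bond orders and charges are ours, at B3LYP-D3(BJ)/def2-SVP on the geometries of the RGD1 data set; the energies are that set's own, at B3LYP-D3/TZVP; the set assigned the saddle point to this reaction with a trained classifier, and it reports no path followed from it at a DFT level. The data set lists this step in the opposite direction: the side told here as the reactant is the one that it lists as the product, and the barrier told here is counted from the data set's own energies of the saddle point and of that side.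

Now look at the reactant with me. You see a three-membered ring made of C3, C9 and an oxygen atom. C3 carries a methyl group and a side chain, C8 and then C4, and C4 is doubly bonded both to C8 and to a terminal oxygen. C9 carries a methyl group and one hydrogen.

Next, look at the product. What has become of the small ring? It is gone, and in its place stands a five-membered ring that runs through C3, C8, C4, C9 and the ring oxygen. The oxygen is bonded to C3 and to C9 on both sides of the arrow, so it is no part of the change. Which bonds change, then? C9-C3 breaks. C9-C4 forms. In the side chain, C4-C8 drops to a single bond, and C3-C8 rises to a double bond. The carbonyl group on C4 is drawn double on both sides.

Which atoms make up the reacting ring at the saddle point? Count them: C9, C3, C8 and C4, four atoms. C9 exchanges one carbon partner for another, from C3 to C4, while C8 bridges the two.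

How long are the two bonds to C9 at that point? The calculation gives 1.87 Å for C9-C3 and 2.17 Å for C9-C4 at the transition state.

Lengths tell you where the atoms stand, and the next question is how much bonding there is. A word on terms: by bond order is meant the Wiberg bond order in the IAO basis, by charge the IAO charge, at B3LYP-D3(BJ)/def2-SVP on the data set's geometries. For the bonds to C9 the calculation gives a C9-C3 bond order of 0.48 at the transition state and a C9-C4 bond order of 0.30. What about the chain? There it gives a C4-C8 bond order of 1.51 and a C3-C8 bond order of 1.16.

How do these values compare with the whole change of each bond between reactant and product? On the breaking bond, C9-C3 has made 50% of its change in bond order. On the forming bond, C9-C4 has made 31% of its change in bond order. And for the pair, on average the two forming and breaking bonds stand at 41% of their change in bond order. What kind of saddle point is that? By the calculation, this is a central transition state.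

Is charge building up on the carbon atoms that trade partners? The calculation places -0.03 e on C9 at the transition state, 0.39 e on C4 and 0.32 e on C3.

Now the energies you were asked for. How high is the climb? The calculation gives a barrier in electronic energy at B3LYP-D3/TZVP in the gas phase (above the reactant as the data set optimised it on its own) that comes to 45.7 kcal/mol. And where does the five-membered ring stand against the three-membered one? The calculation gives a -38.1 kcal/mol reaction energy in electronic energy at B3LYP-D3/TZVP in the gas phase (between the molecules of the two sides, each as the data set optimised it on its own). What does the way back cost? For that the calculation gives an 83.8 kcal/mol reverse barrier in electronic energy at B3LYP-D3/TZVP in the gas phase (above the product as the data set optimised it on its own).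

Answer: a barrier of 45.7 kcal/mol in electronic energy at B3LYP-D3/TZVP in the gas phase (above the reactant as the data set optimised it on its own); a reaction energy of -38.1 kcal/mol in electronic energy at B3LYP-D3/TZVP in the gas phase (between the molecules of the two sides, each as the data set optimised it on its own).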